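For the step `C[C@H]1/C(=N/N=C/c2ccccc2Cl)C[C@H](Cc2ccco2)[N@+:8]([CH2:9][CH:3]=[CH2:5])([O-:7])[C@H]1Cc1ccco1>>N(=C\c1ccccc1Cl)/N=C1\C[C@@H]([N:8]([C@H]([C@H]1C)Cc1occc1)[O:7][CH2:5][CH:3]=[CH2:9])Cc1occc1`, how high is the barrier, and how long are the two bonds that form and break at the transition state?

The forecaster reasoned that the negatively charged oxygen O7 would be a highly reactive nucleophile in the gas phase. In the reactant N8 carries a positive formal charge, O7 a negative one, and C9 joins the allyl group to N8. In the product N8 and O7 are neutral, and C5 joins the allyl group to O7. Between the two, C5-O7 forms and C9-N8 breaks, and C3-C9 turns into a double bond and C5-C3 falls to a single bond. In kind, the step is a [2,3]-sigmatropic shift of an N-allyl amine oxide.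

The forecaster judged that the quaternary nitrogen between two substituted ring carbons would destabilise the reactant. It reasoned that this destabilisation would ease as the allyl group left, and that the barrier would drop a little. A furan ring or polarised ring hydrogens might weakly hold O7 in the reactant, and that would raise the barrier slightly. The forecaster assumed that the remote azine and chloroaryl groups would have little effect.

The forecaster argued that the loss of charge separation and a strong new carbon-oxygen bond should make the step clearly exothermic. It inferred that the transition state should then be somewhat early on the oxygen side. The forecaster expected the forming bond C5-O7 to remain long at the saddle point, and it thought that the weak C9-N8 bond would stretch readily.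

Now to the calculation. The neural network potential OrbMol v2 yielded coordinates and energies. Barriers start from the path's first minimum, in gas-phase electronic energy.

This step has a barrier of 23.7 kcal/mol, and the blind guess of 18.0 kcal/mol for the barrier turned out 5.7 kcal/mol too low. A single initial conformer lies behind the barrier.

The bond orders are Wiberg's, taken from GFN2-xTB. For the bonds that form and break, the computation returns a C5-O7 bond order of 0.39 at the saddle and a C9-N8 bond order of 0.37. The carbon-carbon bonds of the allyl group show a C3-C9 bond order of 1.45 beside a C5-C3 bond order of 1.47.

On the nitrogen side, the reactant has C9-N8 measuring 1.52 Å at the path's start, and the saddle point has C9-N8 measuring 2.01 Å at the saddle. The guess of 1.95 Å for C9-N8 lay 0.06 Å too short.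

On the oxygen side, the saddle point has C5-O7 of length 2.00 Å at the saddle point, and the product has C5-O7 at 1.43 Å at the end of the path. The blind forecast of 2.10 Å for C5-O7 at the saddle lay 0.10 Å too long. The potential was trained to match ωB97M-V with def2-TZVPD. To agree with DFT on like steps, the energy of the saddle point was lowered by three tenths of a kcal/mol.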